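The reactant `C[C:8]1(C)[C:5](=O)[NH:6][CH:9]1O` is a ring of four atoms as drawn: C8, C5, N6 and C9. C8 carries two methyl groups. C5 is the carbonyl carbon, with its oxygen outside the ring. N6 bears one hydrogen, and C9 bears a hydroxyl group and one hydrogen.

Which bonds must change to reach `C[C:8](C)=[CH:9]O` and `[NH:6]=[C:5]=O`? Two opposite sides of the ring are cut: C8-C5 breaks and C9-N6 breaks. The two sides that remain hold the fragments. C8-C9 rises to a double bond, which leaves the two methyl groups on one end of the new alkene and the hydroxyl group on the other. N6-C5 rises to a double bond, so that C5 is doubly bonded both to nitrogen and to oxygen.

What shape does the saddle point have? The reacting atoms form a ring of four atoms there, made up of C8, C5, N6 and C9. The saddle point and the minima on both sides of it were optimised at B3LYP-D3(BJ)/def2-SVP; every other level named below is a single point on those structures.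

How is the energy counted? Throughout, energies are given in electronic energy at B3LYP-D3(BJ)/def2-SVP in the gas phase, unless something else is named, and a barrier is counted from the minimum at the reactant end of the path.

How high is the barrier at the geometry's own level, and what do the two other levels give for it? As computed, keeping the structures of the saddle point and of the minima on both sides as B3LYP-D3(BJ)/def2-SVP gave them, the barrier in electronic energy above the minimum at the reactant end of the path in the gas phase is 41.2 kcal/mol at B3LYP-D3(BJ)/def2-SVP, 44.0 kcal/mol at M06-2X/def2-TZVP and 44.5 kcal/mol at ωB97M-V/def2-TZVP.

What does the step cost between its two ends? At the geometry's own level the calculation finds a 7.3 kcal/mol reaction energy in electronic energy between the minima at the two ends of the path at B3LYP-D3(BJ)/def2-SVP in the gas phase. The next level yields a 7.6 kcal/mol reaction energy in electronic energy between the minima at the two ends of the path at M06-2X/def2-TZVP//B3LYP-D3(BJ)/def2-SVP in the gas phase. The third comes out with a 10.1 kcal/mol reaction energy in electronic energy between the minima at the two ends of the path at ωB97M-V/def2-TZVP//B3LYP-D3(BJ)/def2-SVP in the gas phase.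

How large is each shift of the barrier against the geometry's own level? For the first of the two single-point levels, set against B3LYP-D3(BJ)/def2-SVP, M06-2X/def2-TZVP//B3LYP-D3(BJ)/def2-SVP raises the barrier, counted from the minimum at the reactant end of the path, by 2.8 kcal/mol, both in electronic energy in the gas phase. For the second, set against B3LYP-D3(BJ)/def2-SVP, ωB97M-V/def2-TZVP//B3LYP-D3(BJ)/def2-SVP raises the barrier, counted from the minimum at the reactant end of the path, by 3.3 kcal/mol, both in electronic energy in the gas phase.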